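`[CH:2]#[N+:6][O-:1].FC(F)(F)[C:4]#[N:5]>>FC(F)(F)[c:4]1[o:1][n:6][cH:2][n:5]1`

`[CH:2]#[N+:6][O-:1].c1coc([C:4]#[N:5])n1>>c1coc(-[c:4]2[o:1][n:6][cH:2][n:5]2)n1`

One class holds both reactions shown: taken from left to right as drawn, either one is a 1,3-dipolar cycloaddition of a nitrile oxide to a cyano group.

A single group changes between the two structures: C4 bears a trifluoromethyl group in the trifluoromethyl member and an oxazol-2-yl group in the oxazol-2-yl member. Each left-hand side holds two molecules. One is the same nitrile oxide in both members: C2 carries one hydrogen and is triple-bonded to N6, and N6 bears a positive formal charge and is singly bonded to O1, which bears a negative formal charge. The other is a nitrile, whose cyano group has C4 triple-bonded to N5. Each right-hand side holds one molecule, with a five-membered ring running from O1 through N6, C2, N5 and C4 back to O1, and with the two formal charges gone. Two bonds form, C2-N5 and O1-C4, and these close the ring. C2-N6 and N5-C4, triple bonds on the left-hand side, each drop to a double bond in the ring as drawn. Every pair of atoms bonded on the left-hand side stays bonded on the right-hand side, so no connection is lost. The changed group sits directly on C4 on both sides: on the cyano carbon at the left, and on the ring carbon between O1 and N5 at the right. The oxazol-2-yl group is attached through its ring carbon between oxygen and nitrogen.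

One definition serves both members: right-hand side less left-hand side, taken between the separate, relaxed molecules of the two sides; lower means more negative or less positive, and a lower member is named only where the two differ by more than 1.0 kcal/mol; reactants and products keep their gas-phase structures, and the solvent model is applied to these in a single-point calculation; only the medium changes; the reaction energies stay electronic and at B3LYP-D3(BJ)/def2-SVP. Taken in the gas phase, the reaction energy is -58.4 kcal/mol in the trifluoromethyl member's case and -57.0 kcal/mol in the oxazol-2-yl member's: the trifluoromethyl member is lower in reaction energy by 1.4 kcal/mol. In a conductor-like polarizable continuum model of toluene the reaction energy of the trifluoromethyl member is -57.4 kcal/mol and that of the oxazol-2-yl member -55.9 kcal/mol, so that the trifluoromethyl member lies 1.5 kcal/mol lower. Run the oxazol-2-yl member's reaction forwards and the trifluoromethyl member's backwards, on paper: the energy of that exchange is the oxazol-2-yl member's reaction energy less the trifluoromethyl member's. On going from the gas phase to the conductor-like model of toluene the reaction energy of the trifluoromethyl member shifts by +1.0 kcal/mol, the one of the oxazol-2-yl member by +1.1 kcal/mol; the difference was +1.4 kcal/mol and becomes +1.5 kcal/mol: a change of 0.1 kcal/mol. Within the class (60 counted pairs from 45 reactions), one reaction energy shifts by 1.9 kcal/mol and a pair's difference by 0.4 kcal/mol (median sizes); in eight pairs out of ten the difference changes by 0.6 kcal/mol at most; of 39 pairs with a lower member in the gas phase, that member is still the lower in the conductor-like model of toluene in 37, the other one in none, and the call is too close in 2; that count includes this pair. Looking ahead to the next pair of this class, carry the difference in the gas phase over unchanged; eight times out of ten the difference in the conductor-like model of toluene lies within 0.6 kcal/mol of that; the lower member stays the lower in 37 of 39 pairs that can be ranked; the 0.4 kcal/mol of a difference compares with 1.9 kcal/mol for a reaction energy on its own: at least double; what is measured is the change of medium, not the error of the continuum model. In this pair the difference changes by 0.1 kcal/mol, within the rule's 0.6 kcal/mol; the ranking is the same both times: the trifluoromethyl member lies lower in the gas phase and in the conductor-like model of toluene.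

How often such an estimate holds was counted on some computed cases of the class; for further cases it may hold less often.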